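The bonds to be made and broken can be read off the drawn reaction: `COC(=O)[C:7]1=[CH:8][C@@H:6]2[C@H](OC(C)=O)C[C@H:3]1[O:1][C:5]2=O>>COC(=O)[C:7]1=[CH:3]C[C@@H](OC(C)=O)[CH:6]=[CH:8]1.O=[C:5]=[O:1]`. The starting material holds a carbon ring of six atoms. C7 and C8 are the two ring atoms of its double bond; C8 is joined to C6 and C7 to C3. O1 and C5 form a two-atom link between C3 and C6: C3 carries O1, C6 carries C5, and C5 also bears a carbonyl oxygen. A methyl ester group sits on C7, next to both C8 and C3. The other ring neighbour of C6 bears an acetate group, and a methylene carbon lies between that carbon and C3. C3 and C6 each bear one hydrogen, and C8 bears one as well. In the reaction C6-C5 breaks and C3-O1 breaks, and the link leaves as carbon dioxide, in which O1-C5 rises to a double bond. The carbon ring that remains has two new double bonds: C6-C8 rises to a double bond, C7-C3 rises to a double bond, and C8-C7 drops to a single bond between them.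

We have computed 57 reactions of this reaction's class ourselves and counted them into a card (the numbers of one class's reactions, counted together); as drawn, each of them is a retro-Diels-Alder loss of carbon dioxide from the bicyclic adduct of a 2-pyrone and an alkene; they all start from the adduct of 2-pyrone, methyl 2-pyrone-3-carboxylate or methyl 2-pyrone-5-carboxylate, and a monosubstituted alkene. Energies are electronic energies at ωB97M-V/def2-TZVP//B3LYP-D3(BJ)/def2-SVP in the gas phase; a barrier counts from the minimum at the reactant end of the path. The card's barriers have a median of 38.5 kcal/mol; eight of ten lie between 35.9 kcal/mol and 39.8 kcal/mol. For a member left out, the estimate by the others' median lies 1.1 kcal/mol from its calculated barrier on the mean; it comes within two kcal/mol for 81% of the members. The other members' median gives this reaction 38.5 kcal/mol. Computed, this reaction's barrier comes to 37.9 kcal/mol. Against the card's middle eight tenths this barrier lies inside the span. At 0.6 kcal/mol too high, the estimate's miss is smaller than the card's mean error of 1.1 kcal/mol. At the saddle point, for C6-C5 the card's middle eight tenths run from 1.79 Å to 1.84 Å, the card's estimate is 1.83 Å, the calculated length 1.83 Å; for C3-O1 the card's middle eight tenths run from 2.12 Å to 2.19 Å, the card's estimate is 2.14 Å, the calculated length 2.15 Å.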